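Start with the groups on the reacting atoms in this reaction: `O=[N+]([O-])[C:8](CCCC/[CH:3]=[CH:1]/[CH:9]=[CH2:5])=[CH2:2]>>O=[N+]([O-])[C@@:8]12CCCC[C@H:3]1[CH:1]=[CH:9][CH2:5][CH2:2]2`. The step drawn here, read from left to right, is an intramolecular Diels-Alder reaction.

C8 carries a nitro group, with a formal plus charge on its nitrogen and a formal minus charge on one of its oxygens, and C8 holds no hydrogen. Its double-bond partner, C2, is a methylene end. What else hangs on C8? A chain of four methylene groups, and that chain runs straight to C3. So one molecule holds both reacting parts. C3 bears one hydrogen, and C1 and C9 bear one each, while C5 is another methylene end. Read on from C3 and you meet two double bonds, C1-C3 and C5-C9, joined through the single bond C9-C1.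

Which bonds have to change? Two bonds form. C5-C2 forms between the two methylene ends, and C3-C8 forms between the two ends of the chain. C2-C8 drops to a single bond, and C5-C9 and C1-C3 each drop to a single bond as well. C9-C1 rises to a double bond.

What is new in the product, `O=[N+]([O-])[C@:8]12[CH2:2][CH2:5][CH:9]=[CH:1][C@@H:3]1CCCC2`? A six-membered ring of C8, C3, C1, C9, C5 and C2 now stands there, with its one double bond between C1 and C9. The chain, with C3 and C8, makes up a second six-membered ring, and the two rings share the new bond C3-C8. C8 bears the nitro group and no hydrogen, C3 keeps its hydrogen, and C5 and C2 are methylene groups of the new ring.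

Electronic energies in the gas phase, barriers from the reactant at its lowest located minimum; both levels on geometries from B3LYP-D3(BJ)/def2-SVP. +3.9 kcal/mol: by so much this step's barrier moves from B3LYP-D3(BJ)/def2-SVP, 14.3 kcal/mol, to B3LYP-D3(BJ)/def2-TZVP, 18.2 kcal/mol. For that change the class's median is +2.9 kcal/mol over 329 steps computed alike; eight of ten lie between +1.6 kcal/mol and +4.2 kcal/mol; this step lies inside that span. The barrier at B3LYP-D3(BJ)/def2-SVP with the class's median added came within 1.3 kcal/mol of the barrier at B3LYP-D3(BJ)/def2-TZVP in eight of ten or more of these steps: allow for as much on a next step of the class. On this step itself 14.3 kcal/mol with the median added gives 17.2 kcal/mol, 1.0 kcal/mol from the 18.2 kcal/mol at B3LYP-D3(BJ)/def2-TZVP: within that allowance.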